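`CCOC(=O)[C:8]#[N+:4][O-:7].COC[C:9]#[CH:3]`

On the board we have an ester group on C8, the carbon bound to N4, with O7 at the far end of that chain. The other molecule carries a methoxymethyl group on C9, and its neighbour C3 is the terminal alkyne carbon with its hydrogen: `CCOC(=O)[C:8]#[N+:4][O-:7].COC[C:9]#[CH:3]>>CCOC(=O)[c:8]1[n:4][o:7][cH:3][c:9]1COC`. The step drawn here, read from left to right, is a 1,3-dipolar cycloaddition of a nitrile oxide to an alkyne. Two bonds form, C8-C9 and O7-C3; the product as drawn has a five-membered ring.

What would we expect from these structures alone? The forecaster reasoned that the ester group on C8 should speed the step. It reasoned that joining C8 to the substituted carbon C9 should be the costlier of the two orientations, since the terminal carbon would pair more readily with C8. The forecaster concluded that a base barrier for the other orientation plus that penalty would give the height of this path. The forecaster expected a strongly exothermic step as well, with pi bonds traded for new sigma bonds and a further gain from the new ring.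

A word on the convention: what follows is electronic energy at ωB97M-V/def2-TZVP on geometries from B3LYP-D3(BJ)/def2-SVP in the gas phase, with each barrier counted from the separated molecules, wherever nothing else is named. The calculation gives us a barrier of 13.0 kcal/mol above the separated molecules, in electronic energy at ωB97M-V/def2-TZVP//B3LYP-D3(BJ)/def2-SVP in the gas phase. As to the height of the climb, the blind forecast of 15.0 kcal/mol for the barrier in electronic energy above the separated molecules at ωB97M-V/def2-TZVP//B3LYP-D3(BJ)/def2-SVP in the gas phase was 2.0 kcal/mol too high, which counts as a hit.

Now we walk through the kinds of energy. Zero-point energy goes on next, for a barrier of 13.5 kcal/mol above the separated molecules, in electronic energy with zero-point energy at ωB97M-V/def2-TZVP//B3LYP-D3(BJ)/def2-SVP in the gas phase. Enthalpy brings us to a barrier of 13.2 kcal/mol above the separated molecules, in enthalpy at ωB97M-V/def2-TZVP//B3LYP-D3(BJ)/def2-SVP in the gas phase. Free energy comes next, with a barrier of 25.6 kcal/mol above the separated molecules, in free energy (harmonic, 1 atm) at ωB97M-V/def2-TZVP//B3LYP-D3(BJ)/def2-SVP in the gas phase. Grimme's treatment of the low modes gives a barrier of 26.6 kcal/mol above the separated molecules, in free energy (low modes after Grimme, 1 atm) at ωB97M-V/def2-TZVP//B3LYP-D3(BJ)/def2-SVP in the gas phase. The standard state of a free energy for dissolved molecules is a fixed concentration, each species at unit molarity, in place of a fixed pressure. Passing to that state, we write a barrier of 23.7 kcal/mol above the separated molecules, in free energy (harmonic, 1 M) at ωB97M-V/def2-TZVP//B3LYP-D3(BJ)/def2-SVP in the gas phase. The same state with the Grimme low modes gives a barrier of 24.7 kcal/mol above the separated molecules, in free energy (low modes after Grimme, 1 M) at ωB97M-V/def2-TZVP//B3LYP-D3(BJ)/def2-SVP in the gas phase.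

We turn to the level of theory, keeping the geometries where they are. Level after level on the same structures (the saddle point and the minima on both sides, from B3LYP-D3(BJ)/def2-SVP), the barrier in electronic energy above the separated molecules in the gas phase reads 8.4 kcal/mol at B3LYP-D3(BJ)/def2-SVP, 6.3 kcal/mol at B3LYP-D3(BJ)/6-31G(d), 11.5 kcal/mol at M06-2X/6-31G(d), 15.7 kcal/mol at M06-2X/def2-TZVP and 13.0 kcal/mol at ωB97M-V/def2-TZVP. Each of these can also be set beside the geometry's own level. In electronic energy in the gas phase, the change from B3LYP-D3(BJ)/def2-SVP to B3LYP-D3(BJ)/6-31G(d)//B3LYP-D3(BJ)/def2-SVP lowers the barrier, counted from the separated molecules, by 2.1 kcal/mol. In electronic energy in the gas phase, the change from B3LYP-D3(BJ)/def2-SVP to M06-2X/6-31G(d)//B3LYP-D3(BJ)/def2-SVP raises the barrier, counted from the separated molecules, by 3.1 kcal/mol. In electronic energy in the gas phase, the change from B3LYP-D3(BJ)/def2-SVP to M06-2X/def2-TZVP//B3LYP-D3(BJ)/def2-SVP raises the barrier, counted from the separated molecules, by 7.3 kcal/mol.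

Last we bring in a continuum around the molecules, the polar medium and then the aromatic one. At B3LYP-D3(BJ)/def2-SVP, in electronic energy, a conductor-like polarizable continuum model of acetonitrile in place of the gas phase raises the barrier, counted from the separated molecules, by 2.2 kcal/mol, and at B3LYP-D3(BJ)/def2-SVP, in electronic energy, the SMD (solvation model based on density) continuum model of acetonitrile in place of the gas phase raises the barrier, counted from the separated molecules, by 2.4 kcal/mol. At B3LYP-D3(BJ)/def2-SVP, in electronic energy, a conductor-like polarizable continuum model of toluene in place of the gas phase raises the barrier, counted from the separated molecules, by 1.2 kcal/mol, and at B3LYP-D3(BJ)/def2-SVP, in electronic energy, the SMD (solvation model based on density) continuum model of toluene in place of the gas phase raises the barrier, counted from the separated molecules, by 1.9 kcal/mol.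

Now to where the step leads. The step ends with a -88.0 kcal/mol reaction energy between the separate, relaxed molecules of the two sides, in electronic energy at ωB97M-V/def2-TZVP//B3LYP-D3(BJ)/def2-SVP in the gas phase. The blind forecast of -66.0 kcal/mol for the reaction energy in electronic energy between the separate, relaxed molecules of the two sides at ωB97M-V/def2-TZVP//B3LYP-D3(BJ)/def2-SVP in the gas phase was 22.0 kcal/mol too high. The path itself gives a -84.0 kcal/mol reaction energy between the minima at the two ends of the path, in electronic energy at ωB97M-V/def2-TZVP//B3LYP-D3(BJ)/def2-SVP in the gas phase. The geometry's own level gives a -78.9 kcal/mol reaction energy between the minima at the two ends of the path, in electronic energy at B3LYP-D3(BJ)/def2-SVP in the gas phase.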